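`CO[C:9](=O)[CH-:2][N+:1](C)(C)[C@H:3](CC#N)[CH:6]=[CH2:4]>>CO[C:9](=O)[C@H:2]([CH2:4]/[CH:6]=[CH:3]/CC#N)[N:1](C)C`

`CO[C:9](=O)[CH-:2][N+:1](C)(C)[C@H:3](C)[CH:6]=[CH2:4]>>CO[C:9](=O)[C@H:2]([CH2:4]/[CH:6]=[CH:3]/C)[N:1](C)C`

The pair shown is made of two reactions of a single class: each time, from left to right as drawn, a [2,3]-sigmatropic rearrangement of an allylic sulfonium or ammonium ylide.

The cyanomethyl member and the methyl member share one reacting framework and one set of atom labels. Each left-hand side is an ylide: C2 carries a formal negative charge and the methyl ester group, with C9 as its carbonyl carbon, while N1 carries a formal positive charge and two methyl groups. N1 is bonded to C2 and to C3, and C3 is the allylic carbon attached to the vinyl group made up of C6 and C4. Each right-hand side is a neutral amino ester, with a dimethylamino group on C2 and a linear alkenyl chain running from C2 through C4, C6 and C3. The right-hand side has the new bond C4-C2, and the bond C3-N1 is gone. C4-C6 drops to a single bond, and C6-C3 rises to a double bond, drawn trans. The one group that is changed stands on C3: cyanomethyl in the cyanomethyl member, methyl in the methyl member. On the left-hand side it sits on an atom whose bonds change, the carbon that holds N1. On the right-hand side it remains on C3, now one end of the double bond, with C6 between C3 and C4.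

Reaction energies are ranked with their signs, the more negative being the lower, and not ranked at 1.0 kcal/mol or less apart; either member's reaction energy is a difference between the reactant and the product, each at its lowest located minimum: right-hand side less left-hand side; the structures of reactants and products were optimised once, at B3LYP-D3(BJ)/def2-SVP, and both levels use them; neither the kind of energy nor the medium changes: each number is an electronic reaction energy in the gas phase.

For the reaction energy at B3LYP-D3(BJ)/def2-SVP the calculation returns -38.2 kcal/mol for the cyanomethyl member and -41.8 kcal/mol for the methyl member; the difference comes to 3.6 kcal/mol, and the lower value belongs to the methyl member.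

The reaction energies at B3LYP-D3(BJ)/def2-TZVP are -37.0 kcal/mol (the cyanomethyl member) and -40.2 kcal/mol (the methyl member); the difference comes to 3.2 kcal/mol, and the lower value belongs to the methyl member.

The difference, the methyl member's reaction energy less the cyanomethyl member's, is itself a reaction energy: that of a formal exchange, the methyl member's reaction run forwards and the cyanomethyl member's run backwards.

Between B3LYP-D3(BJ)/def2-SVP and B3LYP-D3(BJ)/def2-TZVP the shifts in reaction energy are +1.2 kcal/mol for the cyanomethyl member, +1.6 kcal/mol for the methyl member; the difference between the two changes by 0.4 kcal/mol, from -3.6 kcal/mol to -3.2 kcal/mol.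

Within the class (32 counted pairs from 41 reactions), by size, reaction energies shift by 5.7 kcal/mol in the median and differences change by 0.4 kcal/mol; eight in ten differences change by no more than 0.6 kcal/mol; ranking is possible at B3LYP-D3(BJ)/def2-SVP for 12 pairs: at B3LYP-D3(BJ)/def2-TZVP the ranking comes out the same in 11, opposite in none, too close to call in 1; the pairs counted for the class include this pair.

For one more pair from the class, no correction is applied: the difference at B3LYP-D3(BJ)/def2-SVP is taken over at B3LYP-D3(BJ)/def2-TZVP, and eight times out of ten that misses by 0.6 kcal/mol or less; in 11 of the 12 ranked pairs the lower member stays the same; for a single reaction energy the median shift is 5.7 kcal/mol: at least twice a difference's 0.4 kcal/mol; whether either level is right in itself, these counts do not say.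

This pair: a change of 0.4 kcal/mol in the difference, within the 0.6 kcal/mol that covers eight pairs in ten; the ranking is the same both times: the methyl member lies lower at B3LYP-D3(BJ)/def2-SVP and at B3LYP-D3(BJ)/def2-TZVP.

How often such an estimate holds was counted on some computed cases of the class; for further cases it may hold less often.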